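What did the forecaster have? It had the structures, the bonds that change, the level and the medium. It had no number from the calculation. I look at the same drawing.

`c1cc(O)ccc1/C=C/C(=O)O[C@@H]1[C@@H]([C@@](C[C@@H](O)[C@@H]1O)(O)[C@@]([NH+:8]1CCCC1)([O-:5])OCC(F)(F)F)O.[c:7]1(=[O:9])[nH:10]cccc1>>c1(O)ccc(/C=C/C(=O)O[C@@H]2[C@@H]([C@]([C@@](OCC(F)(F)F)([N:8]3CCCC3)[OH:5])(O)C[C@@H](O)[C@@H]2O)O)cc1.[c:7]1(cccc[n:10]1)[OH:9]`

The drawing shows a proton relay via 2-pyridone that turns a zwitterionic tetrahedral adduct into the neutral form.

I read the left side. One tetrahedral carbon bears O5, N8 and the trifluoroethoxy group. N8 carries H8 and a positive formal charge. O5 carries a negative formal charge. The pyridone has H10 on N10 and O9 double-bonded to C7. On the right side, O5-H10 forms and H8-O9 forms. N8-H8 breaks and N10-H10 breaks. O9-C7 drops to a single bond. So two bonds form and two break.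

I turn to what the forecaster made of this. It reasoned that in the gas phase the charge-separated reactant should be very unstable. It expected neutralising the charges to release much energy. It judged the supposed cost of the hydroxypyridine small beside that gain, mistaking it for the less favoured tautomer, though in the gas phase it is slightly more stable than the pyridone. The forecaster concluded that the step should be strongly downhill, with an early transition state and a small barrier. It thought the barrier would come mainly from compressing the ring of atoms and from a small reorganisation at the tetrahedral carbon.

The two transfers came next. The forecaster expected them to be out of step. It reasoned that O5 should hold H10 in a tight contact in the reactant. It expected H10 to move first and to sit mostly on O5 at the saddle point. The forecaster judged O9 a much weaker base. It reasoned that O9 should gain basicity as N10 gives up H10. It expected H8 to stay mainly on N8 in the transition structure, in a strong contact with O9.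

Now I take the calculation.

Both energies and geometries stem from OrbMol v2, which is a neural network potential.

Barriers count from the minimum on the reactant side, as gas-phase electronic energy; at the reactant end the molecules form a single complex.

I want the height of the step before anything else. The calculation arrives at a barrier of 10.6 kcal/mol. The blind guess of 3.0 kcal/mol for the barrier came out 7.6 kcal/mol too low. The start is one located arrangement of the partners, in one conformer, which need not be the lowest.

Next comes a reaction energy of 5.0 kcal/mol, between the path's two minima, the products lying together as one complex. At this level the step between those minima is uphill, so the guess of a strongly downhill step did not hold.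

Now I go through the bonds, one group at a time. The Wiberg bond orders were taken from GFN2-xTB. The new bonds appear as O5-H10 with a bond order of 0.43 at the saddle and H8-O9 with a bond order of 0.44. The two bonds that break appear as N8-H8 with a bond order of 0.42 and N10-H10 with a bond order of 0.44. The carbon-oxygen bond of the pyridone ring appears as O9-C7 with a bond order of 1.31.

I move to lengths, with the breaking bonds as my first item. The computed reactant has N8-H8 at 1.04 Å at the reactant end of the path and N10-H10 at 1.03 Å in the path's first minimum. N8-H8 in the transition state, 1.28 Å, and N10-H10, 1.28 Å, are about the same.

My next item is the new bond on O5. The computed product has O5-H10 at 1.00 Å at the product end. The optimised saddle point has O5-H10 at 1.22 Å at the saddle. The guess of 1.12 Å for O5-H10 ended up 0.10 Å too short.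

One bond remains, the new one on O9. The computed product has an H8-O9 separation of 1.00 Å at the end of the path. The optimised saddle point shows H8-O9 at 1.21 Å in the transition structure. The guess of 1.40 Å for H8-O9 was 0.19 Å too long. The potential was trained to match ωB97M-V/def2-TZVPD. To agree with DFT on like steps, the energy of the saddle point was lowered by three tenths of a kcal/mol. The electronic energies contain no zero-point energy, while a hydrogen moves in this step. The drawing leaves out a hydrogen bond from a hydroxyl hydrogen of the substrate to O5, present at all three points.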